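`OC[C:2]([CH2:7][O:4][CH:3]=[CH2:6])=[CH2:1]`

What happens to this rearrangement when the hydroxymethyl group on C2 is replaced by a 4-(methoxycarbonyl)phenyl group?

Let us start with the drawings. The two reactants are `C=COCC(=C)CO` and `C=COCC(=C)c1ccc(C(=O)OC)cc1`, and the first reacts like this: `OC[C:2]([CH2:7][O:4][CH:3]=[CH2:6])=[CH2:1]>>OC[C:2](=[CH2:7])[CH2:1][CH2:6][CH:3]=[O:4]`. Walk along the chain. C6 and C3 make up the vinyl end, O4 links C3 to C7, and C7 is bonded to C2, which also carries the methylene carbon C1. One bond forms, C6-C1, and one breaks, O4-C7. Meanwhile C3-O4 and C7-C2 each rise to a double bond, while C6-C3 and C2-C1 each drop to a single bond. The reacting atoms form a ring of six atoms, a boat at the transition state.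

The varied group stands on C2, next to C1 and C7, the two atoms where a bond forms and a bond breaks. In the first member, a methylene carbon stands between C2 and the hydroxyl. In the second, a benzene ring is bonded to C2, and the ester group stands opposite that point of attachment.

What would one say from the structures alone? The forecaster reasoned that the hydroxyl could reach O4 in the boat. It expected that contact to tighten as O4 grew more negative and to lower the barrier. It reasoned that the ester-bearing ring would withdraw electrons from the allyl fragment and give little net help. The forecaster concluded that the hydroxymethyl member would have the lower barrier and guessed a size for the gap.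

Now the barriers. Barriers are counted from the reactant at its lowest located minimum; unless something else is named they are given in electronic energy, in the gas phase, at ωB97M-V/def2-TZVP//B3LYP-D3(BJ)/def2-SVP. The blind forecast that the hydroxymethyl member would have the lower barrier does not hold: the barrier in electronic energy above the reactant at its lowest located minimum at ωB97M-V/def2-TZVP//B3LYP-D3(BJ)/def2-SVP in the gas phase for the hydroxymethyl member, 36.8 kcal/mol, is higher than that for the 4-(methoxycarbonyl)phenyl member, 34.8 kcal/mol. As for the gap, the blind forecast of 1.5 kcal/mol for the gap by which the hydroxymethyl member would lie below the other, both barriers taken in electronic energy above the reactant at its lowest located minimum at ωB97M-V/def2-TZVP//B3LYP-D3(BJ)/def2-SVP in the gas phase, came out 3.5 kcal/mol too large. From one member to the other, the barrier in electronic energy above the reactant at its lowest located minimum at ωB97M-V/def2-TZVP//B3LYP-D3(BJ)/def2-SVP in the gas phase of the 4-(methoxycarbonyl)phenyl member lies 2.0 kcal/mol below that of the hydroxymethyl member.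

Next, open up the two transition states and compare them bond by bond. One convention comes in here: by bond order is meant the Wiberg bond order in the IAO basis, by charge the IAO charge, at B3LYP-D3(BJ)/def2-SVP. The group stands on C2, and C1 is its neighbour. Then look at C6-C1, the bond forming at that neighbour. C6-C1 at the transition state of the 4-(methoxycarbonyl)phenyl member, 2.36 Å, is shorter than that bond at the transition state of the hydroxymethyl member, 2.45 Å. The other neighbour of C2 is C7, and O4-C7 is the bond breaking there. O4-C7 at the transition state of the hydroxymethyl member, 1.99 Å, is longer than that bond at the transition state of the 4-(methoxycarbonyl)phenyl member, 1.94 Å.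

How do the two bonds stand against each other inside one member? At the transition state of the hydroxymethyl member, O4-C7 is further along than C6-C1, and O4-C7 is further along than C6-C1 at the transition state of the 4-(methoxycarbonyl)phenyl member. For the place of each saddle point on the path, the transition state is central in both members. Now the atoms of the forming and breaking bonds: the two members are about the same in the charge on C6, the charge on O4, the charge on C7 and the charge on C1, all at the transition state.

What remains is where the step ends. The products are `C=C(CO)CCC=O` and `C=C(CCC=O)c1ccc(C(=O)OC)cc1`, and the reaction energy in electronic energy between the separate, relaxed molecules of the two sides at ωB97M-V/def2-TZVP//B3LYP-D3(BJ)/def2-SVP in the gas phase for the hydroxymethyl member, -19.1 kcal/mol, and that for the 4-(methoxycarbonyl)phenyl member, -18.1 kcal/mol, are about the same.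

Does the barrier go along with the C6-C1 distance at the transition state?

In this pair the lower barrier in electronic energy above the reactant at its lowest located minimum at ωB97M-V/def2-TZVP//B3LYP-D3(BJ)/def2-SVP in the gas phase goes with the shorter C6-C1 distance at the transition state.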